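I start with what is drawn. The reactant is `C[C@H]1CN[C@H]1C#N`, a ring of four atoms. With labels it is `C[C@H:7]1C[NH:6][C@H]1C#N`. C7 is a ring carbon. It carries a methyl group and the hydrogen H7. N6 is the ring nitrogen and carries a hydrogen of its own. The cyano group sits on another ring carbon, the one joined to both C7 and N6.

What has to happen? The product is `C[C-:7]1C[NH2+:6][C@H]1C#N`. C7-H7 breaks. N6-H7 forms. H7 crosses the ring, and the reacting atoms form a ring of four atoms at the transition state. C7 ends with a formal negative charge, N6 with a formal positive one.

Now the expectations, made from the structures alone. The forecaster reasoned that the negative charge on C7 would have no neighbour to steady it. It reasoned that the cyano group would not be conjugated with C7, and that the methyl group would make the charge slightly worse. The forecaster judged that separated charges with no surrounding medium should cost a great deal of energy. From this it reasoned that the transition state should be late. The forecaster thought that the hydrogen would have to pass through a cramped arrangement with an acute angle at H7, and that the small ring could not open that angle. It expected this cost to add to the price of charge separation in the barrier. The forecaster pictured a plain migration through a single saddle, so the path should run in one stage. It also expected C7-H7 to change before N6-H7.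

I need conventions before I walk the path. On the energies: the level is B3LYP-D3(BJ)/def2-SVP in the gas phase and the energies are given in electronic energy, unless something else is named; a barrier is counted from the minimum at the reactant end of the path. On the bonds: the bond orders are of Wiberg's kind, in the IAO basis and the charges are IAO charges.

I begin at the reactant end and look at where H7 stands between its two partners. The calculation gives this much: at 1% of the stretch of the path in which the bonds change the electronic energy at B3LYP-D3(BJ)/def2-SVP in the gas phase is 26.3 kcal/mol above the minimum at the reactant end of the path, with N6-H7 at 1.79 Å (bond order 0.03), C7-H7 at 1.13 Å (0.87).

Next I want the top of the climb. The calculation gives a barrier of 79.6 kcal/mol in electronic energy above the minimum at the reactant end of the path at B3LYP-D3(BJ)/def2-SVP in the gas phase. Beside it stands a barrier of 79.9 kcal/mol in electronic energy above the minimum at the reactant end of the path at ωB97M-V/def2-TZVP//B3LYP-D3(BJ)/def2-SVP in the gas phase. On the height, the blind forecast of 65.0 kcal/mol for the barrier in electronic energy above the minimum at the reactant end of the path at B3LYP-D3(BJ)/def2-SVP in the gas phase came out 14.6 kcal/mol too low.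

Where on the path does this top lie? According to the calculation, the transition state comes at 60% of the stretch of the path in which the bonds change. On the position: the blind forecast that the transition state would be late holds: judged by how far the bond changes have come, the transition state is late.

Then the sequence of the two bonds. I look for the place where each one is midway. The calculation finds that C7-H7 is half changed at 47% of the stretch of the path in which the bonds change, and that N6-H7 is half changed at 52% of that stretch. On the sequence: the blind forecast that C7-H7 would change before N6-H7 along the path does not hold: along the path C7-H7 and N6-H7 change together.

How many stages does the path have? On its shape: the forecast that the path would run in one stage holds: along the path the bonds change in one stage.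

I finish near the product end, again looking at H7 and its two partners. The calculation shows that at 92% of the stretch of the path in which the bonds change the electronic energy at B3LYP-D3(BJ)/def2-SVP in the gas phase is 74.0 kcal/mol above the minimum at the reactant end of the path, with N6-H7 at 1.04 Å (bond order 0.80), C7-H7 at 2.06 Å (0.06).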